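`C[C:8](C)=[N:3][C:6](N)=[C:9](C)C`

The bond to be made joins C8 to C9, and the bonds to be reworked lie along the chain between those two atoms: `C[C:8](C)=[N:3][C:6](N)=[C:9](C)C>>C[C:8]1(C)[N:3]=[C:6](N)[C:9]1(C)C`. The steps classed with this one are steps that start from one molecule, taken from a public data set and computed anew; they share one pattern of bonds with it: a carbon-carbon bond forms, a carbon-nitrogen single bond becomes a double bond, a carbon-carbon double bond becomes a single bond and a carbon-nitrogen double bond becomes a single bond. Of a structure only the changing bonds, and which of them have an atom in common, decide on membership; 10 non-hydrogen atoms is the largest member's size.

The reactant is an open chain with no ring in it, and four of its atoms take part: C8, N3, C6 and C9, in that order along the chain. C8 stands at one end, carries two methyl groups and is double-bonded to N3. N3 carries no hydrogen and has a single bond to C6. C6 carries an amino group and is double-bonded to C9, the other end of the chain, which also carries two methyl groups. Neither C8 nor C9 bears a hydrogen. In this step the two ends of the chain join: C8-C9 forms. C6-C9 drops to a single bond, C8-N3 drops to a single bond, and C6-N3 rises to a double bond. The product `C[C:8]1(C)[N:3]=[C:6](N)[C:9]1(C)C` is a four-membered ring. Its one double bond lies between C6 and N3, the amino group stays on C6, and C8 and C9 are ring carbons with four single bonds each.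

In this class one molecule passes through the saddle point; its barriers here are measured from the minimum at the reactant end of the path, at B3LYP-D3(BJ)/def2-SVP, gas phase, on that level's own geometries and harmonic frequencies. At absolute zero the vibrations still hold energy, the zero-point energy; its change up to the saddle point corrects the electronic barrier. This step's barrier is 35.8 kcal/mol in electronic energy and 35.0 kcal/mol with zero-point energy: a correction of -0.8 kcal/mol. The class is counted over 190 steps: their median correction is -0.9 kcal/mol, and four in five of them fall between -1.7 kcal/mol and -0.4 kcal/mol; the step told here lies inside that range. A margin of 0.8 kcal/mol around the electronic barrier less 0.9 kcal/mol took in at least four in five of these steps: keep it for a further step. The rule's answer for this step is 34.9 kcal/mol, the calculated barrier 35.0 kcal/mol; they part by 0.1 kcal/mol: inside the margin.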